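`C[C:3]#[C:6]C.C1CC1O[BH:8]OC1CC1`

Which bonds have to be made and broken among C3, C6, B8 and H8 is read from the drawn reaction `C[C:3]#[C:6]C.C1CC1O[BH:8]OC1CC1>>C/[C:3](=[CH:6]\C)[B:8](OC1CC1)OC1CC1`. The step drawn here, read from left to right, is a hydroboration of an alkyne by a free monomeric borane, boron and hydrogen adding to one side over four centres. The left side holds two molecules. One is dimethylacetylene, a chain of four carbons whose two inner atoms, C3 and C6, share the triple bond, each of them carrying one methyl group. The other is a borane: B8 has three neighbours, namely H8 and two oxygen atoms, and each oxygen leads on to a cyclopropyl group, a ring of three carbons. The right side holds one molecule, an alkenylboron compound with two cyclopropyloxy groups on boron. Its new bonds are C3-B8 and C6-H8, and the bond that is gone is B8-H8, H8 passing from B8 to C6. C3-C6, triple on the left, is drawn double on the right. C3 bears a methyl group and B8; C6 bears a methyl group and the former H8. As drawn, B8 and H8 stand cis across that double bond, and the two methyl groups stand cis to each other. The neighbours of B8 on the right are C3 and the two oxygen atoms.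

By reaction energy is meant the difference between the separate, relaxed molecules of the two sides; all energies are electronic energies in the gas phase; the geometries come from B3LYP-D3(BJ)/def2-SVP and stay the same at both levels. From B3LYP-D3(BJ)/def2-SVP to B3LYP-D3(BJ)/def2-TZVP this step's reaction energy goes from -44.3 kcal/mol to -39.6 kcal/mol: the reaction energy shifts by +4.7 kcal/mol. Over 104 counted steps of this class, the median shift is +4.4 kcal/mol and eight of ten fall between +4.0 kcal/mol and +5.3 kcal/mol; this step is among those counted and lies inside that span. On a further step of the class, add 4.4 kcal/mol to the value at B3LYP-D3(BJ)/def2-SVP, and the result estimates that step's reaction energy at B3LYP-D3(BJ)/def2-TZVP, usually to within 0.9 kcal/mol, as far as that span reaches from the median; what the margin covers is the shift's spread among the counted steps, not the error of either level. Applied to this step, the rule turns -44.3 kcal/mol into -39.9 kcal/mol (plus 4.4 kcal/mol); the calculation at B3LYP-D3(BJ)/def2-TZVP has -39.6 kcal/mol; the two values lie 0.3 kcal/mol apart, inside the margin.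

How often such an estimate holds was counted on some computed cases of the class; for further cases it may hold less often.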